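What could the forecaster see, and what could it not? It had the drawing of the step and the bonds that change, and it had no number from the calculation. The drawing is this: `CCO/[CH:6]=[CH:5]/[CH2:9][B:8](C)C>>CCO[C@@H:6]([CH:5]=[CH2:9])[B:8](C)C`. On the left, B8 carries two methyl groups and sits on C9. C9 is joined to C5, C5 is double-bonded to C6, and C6 bears the ethoxy group. On the right, B8 and the ethoxy group share C6, and the double bond lies at the far end of the chain. One bond forms, B8-C6, and one breaks, B8-C9. C9-C5 rises to a double bond and C5-C6 drops to a single bond. As drawn, from left to right, this step is a 1,3-borotropic shift of an allylboron compound. What the drawing cannot tell anyone is how high the step stands, how long the two boron-carbon bonds are at the transition state, or where along the path that transition state lies.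

So what can be argued from the structures alone? The forecaster pictured the empty orbital on B8 engaging the double bond at C6 as B8-C9 stretched. It reasoned that electron-deficient boron could accept density from the alkene. The forecaster thought that the departing bond would feed the new pi bond. The forecaster judged such a shift to be intrinsically facile. The ethoxy group on C6 should help. The forecaster mistakenly reasoned that this group would give C6 the larger share of the occupied orbital, when an ethoxy group gives that share to the far alkene carbon, here C5. C6 was the carbon boron would have to attack. Oxygen lone-pair donation was thought to ease the partial positive character along the allyl fragment. From all this the forecaster inferred a figure for the barrier. Both boron-carbon distances were expected to stand well beyond a normal single bond at the transition state. The forecaster expected B8-C9 to be slightly shorter than B8-C6. It reasoned that a step close to thermoneutral would have its transition state near the midpoint of the path.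

Each of these claims needs its own number, and the height comes before the geometry. Any energy needs a convention: unless something else is named, an energy here is an electronic energy at ωB97M-V/def2-TZVP on geometries from B3LYP-D3(BJ)/def2-SVP in the gas phase, and a barrier is counted from the minimum at the reactant end of the path. How high, then, is the step? The barrier in electronic energy above the minimum at the reactant end of the path in the gas phase, always with the saddle point and the minima on both sides as optimised at B3LYP-D3(BJ)/def2-SVP, comes to 18.3 kcal/mol at B3LYP-D3(BJ)/def2-SVP, 18.3 kcal/mol at B3LYP-D3(BJ)/6-31G(d), 19.9 kcal/mol at B3LYP-D3(BJ)/def2-TZVP, 14.2 kcal/mol at M06-2X/6-311+G(d,p) and 15.8 kcal/mol at ωB97M-V/def2-TZVP. The blind forecast of 12.0 kcal/mol for the barrier in electronic energy above the minimum at the reactant end of the path at ωB97M-V/def2-TZVP//B3LYP-D3(BJ)/def2-SVP in the gas phase lies 3.8 kcal/mol under the calculated value.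

Does a continuum solvent move that height? Going from the gas phase to the SMD (solvation model based on density) continuum model of acetonitrile at B3LYP-D3(BJ)/def2-SVP, in electronic energy, moves the barrier, counted from the reactant at its lowest located minimum, by 0.3 kcal/mol, which counts as about the same. The other solvent gives a second reading: going from the gas phase to the SMD (solvation model based on density) continuum model of toluene at B3LYP-D3(BJ)/def2-SVP, in electronic energy, moves the barrier, counted from the reactant at its lowest located minimum, by 0.1 kcal/mol, which counts as about the same.

Now the geometry, one bond at a time. Take the bond that forms, and ask how long it is where the energy peaks, and what it is measured against. The calculation sets a B8-C6 distance of 1.60 Å at the product end of the path beside a B8-C6 distance of 1.74 Å at the transition state. The forecast of 2.28 Å for B8-C6 is 0.54 Å longer than the calculated value.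

The bond that breaks needs the same two numbers. The optimised structures have a B8-C9 distance of 1.58 Å at the reactant end of the path and a B8-C9 distance of 1.97 Å at the transition state. The forecast of 2.18 Å for B8-C9 is 0.21 Å longer than the calculated value. The guess that B8-C9 would be slightly shorter than B8-C6 at the transition state does not hold: it is the longer of the two.

Distances alone do not locate a transition state on the path, and a measure of bonding has to be defined before it can be used: the bond orders are of Wiberg's kind, in the IAO basis and the charges are IAO charges, at B3LYP-D3(BJ)/def2-SVP. What bonding is present at the top of the barrier? The calculation has B8-C6 with a bond order of 0.67 at the transition state and B8-C9 with a bond order of 0.49. The carbon chain carries C9-C5 with a bond order of 1.38 and C5-C6 with a bond order of 1.15.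

How far has each bond come from where it started? B8-C6 stands at 69% of its change in bond order, and B8-C9 stands at 52% of its change in bond order. On average the two forming and breaking bonds stand at 61% of their change in bond order. B8-C6 is further along than B8-C9 at the transition state, and the structure carries a synchronicity of 0.86 at the transition state. On its place along the path, the blind forecast that the transition state would be central does not hold: the transition state is late.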